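Take a look at the reaction as drawn, `O[CH2:8][N:3]=[C:2]=[O:4].[OH2:5]>>O[CH2:8][C:2](=[O:4])[NH:3][OH:5]`, and ask which groups sit on the reacting atoms. On the left you have an isocyanate. N3 stands between the central carbon C2 and a hydroxymethyl group, which is bound to N3 through its carbon C8, and C2 carries O4. The partner is water, with O5 carrying H5 and a second hydrogen. On the right, C2 carries C8, N3 and O4, while N3 carries O5 and the former H5.

Which bonds have to change? Three bonds form: C8-C2, N3-H5 and N3-O5. Two bonds break: C8-N3 and O5-H5. N3-C2 drops to a single bond. So the hydroxymethyl group moves from N3 to C2, and both O5 and H5 end up on N3.

What would you expect from these structures alone? The forecaster reasoned that water would be a weak nucleophile for attack at N3. It expected a carbon-nitrogen bond to break and a carbon-carbon bond to be built in the same transition state. With five bonds changing in one small cyclic arrangement, the step should be a hard one.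

Where on the path should the saddle lie? The forecaster argued that the product would be the uphill side of the migration. It reasoned that C8 would already bridge N3 and C2 at the saddle, with O5 largely bound. The saddle should therefore resemble the product and come late.

What about the proton? The forecaster pictured H5 passing from O5 to N3 as one shared event. It expected the two bonds to H5 to change together, with the new one growing as the old one weakened.

And the shape of the path? The forecaster thought that the heavy atoms and the final settling of the proton would resolve in a staggered way. That should give a path in two stages through its single transition state.

Now follow the path itself. What follows is electronic energy at B3LYP-D3(BJ)/def2-SVP in the gas phase wherever nothing else is named, with each barrier counted from the complex of the two partners. Bond orders are Wiberg bond orders in the IAO basis.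

Where do you look? Look at C8, the carbon that must change partners, and at the water atoms O5 and H5. 25% into the stretch of the path in which the bonds change, the electronic energy at B3LYP-D3(BJ)/def2-SVP in the gas phase stands at 45.4 kcal/mol above the complex of the two partners; C8-C2 is 2.04 Å long (bond order 0.20), N3-H5 is 2.49 Å long (0.01), N3-O5 is 2.46 Å long (0.02), C8-N3 is 2.03 Å long (0.46), O5-H5 is 0.97 Å long (0.88).

In what sequence do the bonds move? Along the path N3-O5 lags behind C8-N3, and along the path C8-C2 changes before N3-H5. You can put places on that sequence: C8-N3 is half changed at 23% of the stretch of the path in which the bonds change, C8-C2 is half changed at 45% of that stretch, and N3-O5 is half changed at 70% of that stretch. On the bonds to H5: the blind forecast that the two bonds would change together along the path is left without a verdict here.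

Where does the transition state come? The transition state comes at 91% of the stretch of the path in which the bonds change. What does the structure look like there? At the transition state, C8-N3 is further along than N3-O5, and at the transition state, N3-H5 is less advanced than N3-O5. The blind forecast that the transition state would be late holds: judged by how far the bond changes have come, the transition state is late.

How high is the saddle? The climb comes out as a barrier of 85.5 kcal/mol in electronic energy above the complex of the two partners at B3LYP-D3(BJ)/def2-SVP in the gas phase. Beside it stands a barrier of 88.2 kcal/mol in electronic energy above the complex of the two partners at ωB97M-V/def2-TZVP//B3LYP-D3(BJ)/def2-SVP in the gas phase. On the height: the blind forecast of 65.0 kcal/mol for the barrier in electronic energy above the complex of the two partners at B3LYP-D3(BJ)/def2-SVP in the gas phase lies 20.5 kcal/mol under the calculated value.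

And the shape of the whole path? The blind forecast that the path would run in two stages holds: the path runs in two stages through a single transition state, with no minimum between them.

Now look again at the bonds to H5, and at the carbon C8. 98% into the stretch of the path in which the bonds change, the electronic energy at B3LYP-D3(BJ)/def2-SVP in the gas phase stands at 73.3 kcal/mol above the complex of the two partners; C8-C2 is 1.55 Å long (bond order 0.92), N3-H5 is 1.06 Å long (0.75), N3-O5 is 1.69 Å long (0.93), C8-N3 is 2.41 Å long (0.02), O5-H5 is 1.46 Å long (0.11). The point at 98% of that stretch is not the path's end: its energy stands 48.0 kcal/mol above the minimum at the product end of the path. Overall the calculation gives a reaction energy of 25.3 kcal/mol in electronic energy between the minima at the two ends of the path at B3LYP-D3(BJ)/def2-SVP in the gas phase.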